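What could the forecaster see, and what not? It saw the structures and the list of bonds that change, and it saw no number from the calculation. The reaction as drawn is `CCS[C@@](C)([N@H+:10]1[C@H](CO)[C@@H](O)[C@H](O[C@@H]2O[C@H](CO)[C@@H](O)[C@H](O)[C@H]2O)[C@H]1CO)[O-:3].c1[nH:1][c:4](=[O:5])ccc1>>O[C@@H]1[C@H]([N:10]([C@@H]([C@H]1O[C@H]1[C@H](O)[C@H]([C@H](O)[C@@H](CO)O1)O)CO)[C@](C)(SCC)[OH:3])CO.[OH:5][c:4]1cccc[n:1]1`. As drawn, the step is a proton relay through 2-pyridone that turns a zwitterionic tetrahedral adduct into the neutral one.

What can be read from the drawing alone? In the substrate N10 bears H10 and a positive formal charge. O3 bears a negative formal charge, and N10 and O3 sit on one carbon. That carbon also carries a methyl group and a sulfur bearing an ethyl group. In the pyridone N1 bears H1, and C4 bears O5 through a double bond. Two bonds break, N10-H10 and N1-H1. Two form, O3-H1 and H10-O5. O5-C4 falls to a single bond. The drawing says how the atoms are joined; it says nothing of how high the barrier stands or how long each bond is at the transition state.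

From these structures the forecaster reasoned that separated charges in the substrate would be costly. The forecaster judged that the reactants would need little reorganisation, with short contacts at both ends. It thought neighbouring hydroxyl groups might stabilise the alkoxide somewhat, and that this would provide what barrier there was. The forecaster concluded with a single figure for the barrier.

For the lengths, the forecaster reasoned that O3 would pull H1 first because that transfer would neutralise the most basic site. It expected H1 to be largely moved towards O3 in the transition state, with N1-H1 stretched accordingly. H10 should be only starting to leave, since the transfer to O5 was expected to be the later event. The forecaster reasoned that the energy released in this transfer would keep N10-H10 fairly short. The forecaster concluded with one length for each of these two bonds.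

Before any figure is weighed, one has to know what kind of figure it is. The neural network potential OrbMol v2 provided the geometries and energies. Numbers mean gas-phase electronic energy, counted from the reactant-side minimum, except where stated; at the reactant end the molecules form a single complex.

How high is the climb? The calculation returns a 4.3 kcal/mol barrier. The blind forecast of 3.0 kcal/mol for the barrier lay 1.3 kcal/mol too low. And what separates the two sides? The step comes with a reaction energy of -3.7 kcal/mol from one end of the path to the other, where the products remain together as one complex. The path started from a single initial conformer.

What of the two bonds that form? H10-O5 at the transition state, 1.44 Å, is longer than O3-H1, 1.16 Å. For comparison, the computed structures have O3-H1 measuring 0.99 Å at the product end and H10-O5 measuring 1.00 Å in the path's last minimum. A second measure helps here. The bond orders are Wiberg values, taken from GFN2-xTB. The saddle point shows a bond order of 0.49 for O3-H1 in the transition state and a bond order of 0.23 for H10-O5. Does the carbon-oxygen bond of the pyridone register the change? The same structure has a bond order of 1.37 for O5-C4.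

That leaves the two bonds that break. What bond orders do they carry? One finds a bond order of 0.65 for N10-H10 and a bond order of 0.37 for N1-H1.

And how long are they? The substrate side has N10-H10 at 1.05 Å at the reactant end of the path and N10-H10 measuring 1.12 Å at the transition state. The forecast of 1.17 Å for N10-H10 lay 0.05 Å too long. The pyridone side has an N1-H1 separation of 1.05 Å at the path's reactant end and N1-H1 measuring 1.34 Å at the saddle. The guess of 1.35 Å for N1-H1 turned out 0.01 Å too long. The potential was built to copy ωB97M-V with def2-TZVPD. To match DFT on like steps, the energy of the saddle point was lowered by three tenths of a kcal/mol.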